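Question: in `CC(=O)[CH:6]=[N+:2]=[N-:9].C[C:1](C=O)=[CH2:8]>>CC(=O)[C@H:6]1[N:2]=[N:9][C@:1](C)(C=O)[CH2:8]1`, which bonds change between which atoms, and what barrier does this step have in two kinds of calculation on one set of geometries? The step drawn here, read from left to right, is a 1,3-dipolar cycloaddition of a diazo compound to an alkene. Two bonds have to be made: C6-C8 forms between the diazo carbon and the methylene end of the alkene, and N9-C1 forms between the terminal nitrogen and the substituted alkene carbon. No bond has to break outright; C6-N2 drops to a single bond, and C8-C1 drops to a single bond. The diazo compound `CC(=O)[CH:6]=[N+:2]=[N-:9]` is an open chain: C6 carries one hydrogen and an acetyl group and is double-bonded to N2, which carries the formal positive charge, and N2 is double-bonded to N9, which carries the formal negative charge. The alkene `[CH2:8]=[C:1](C)C=O` has its double bond between C1 and C8: C8 is a methylene end with two hydrogens, and C1 carries a methyl group and a formyl group. The carbonyl groups of the acetyl and formyl substituents hold no reacting atom. The product `CC(=O)[C@@H:6]1[CH2:8][C@@:1](C)(C=O)[N:9]=[N:2]1` is new in its five-membered ring of C6, N2, N9, C1 and C8, in which N2 and N9 are joined by a double bond and carry no formal charge. C6 now bears its hydrogen and the acetyl group as a stereocentre, C1 bears the methyl and formyl groups as a second stereocentre, and C8 is the methylene link between them. Electronic energies in the gas phase, barriers from the separated molecules; both levels on geometries from B3LYP-D3(BJ)/def2-SVP. This step's barrier is 21.1 kcal/mol at B3LYP/def2-SVP and 13.0 kcal/mol at B3LYP-D3(BJ)/def2-SVP: it moves by -8.1 kcal/mol. Of its class 633 steps are computed alike: for them that move has a median of -8.4 kcal/mol, and eight of ten lie between -10.2 kcal/mol and -6.8 kcal/mol: this step lies inside that span. Add the class's median to a barrier at B3LYP/def2-SVP: in eight of ten or more of these steps the sum lay within 1.8 kcal/mol of the barrier at B3LYP-D3(BJ)/def2-SVP; on a next step of the class allow for as much. For this step the sum is 12.7 kcal/mol and the barrier at B3LYP-D3(BJ)/def2-SVP 13.0 kcal/mol: 0.3 kcal/mol apart, within the allowance.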